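What bonds change in the step `C1CO[B:2]([CH2:6][CH:1]=[CH2:5])O1.CCC[CH:3]=[O:4]>>CCC[C@@H:3]([CH2:5][CH:1]=[CH2:6])[O:4][B:2]1OCCO1`, and how high is its barrier?

The ring of atoms in which the bonds change has six members at the saddle point, running B2, C6, C1, C5, C3, O4 and back to B2, and its shape is a chair. Two of these atoms, C3 and O4, come from the aldehyde `CCCC=O`; the other four, B2, C6, C1 and C5, come from the boron compound `C=CCB1OCCO1`.

Take the reactants atom by atom. In the boron compound, B2 stands in a five-membered ring with two oxygens and two methylene carbons, and its third bond goes to the methylene carbon C6. C6 is joined to C1, and C1 carries a double bond to the terminal methylene carbon C5. In the aldehyde, C3 bears a hydrogen and a propyl chain and has a double bond to O4.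

Now the product `[CH2:6]=[CH:1][CH2:5][C@H:3](CCC)[O:4][B:2]1OCCO1`. The new carbon-carbon bond is C5-C3: the terminal carbon C5 of the double bond, and not C6, ends up on the aldehyde carbon. B2-O4 forms and C6-B2 breaks, so boron trades its carbon for the aldehyde oxygen, keeps three bonds and holds on to its five-membered ring. O4-C3 drops to a single bond, and C3 becomes a carbon with four different groups: hydrogen, the propyl chain, the allyl chain and the oxygen. C5-C1 drops to a single bond and C1-C6 rises to a double bond, so C6 is now the terminal methylene carbon. Neither the reactants nor the product carries a formal charge.

Next comes the height of the saddle point that links these structures.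

Energies are electronic, at B3LYP-D3(BJ)/def2-SVP; the barrier is counted from the complex of the two partners; each number in a solvent rests on single points at the gas-phase geometries and is set against the gas phase; 0.5 kcal/mol or less counts as about the same. The calculation finds a barrier of 8.9 kcal/mol in the gas phase. The conductor-like model lowers the barrier by 0.7 kcal/mol in acetonitrile and lowers it by 0.4 kcal/mol in toluene: the second counts as about the same as in the gas phase. SMD lowers the barrier by 0.6 kcal/mol in acetonitrile and lowers it by 0.2 kcal/mol in toluene: the second counts as about the same as in the gas phase. Which of the two continuum models is used, the conductor-like one or SMD, moves the barrier by no more than 0.5 kcal/mol for either solvent. The charges are IAO charges. The labelled atoms are, as drawn, the boron B2, the three allyl carbons C6, C1 and C5, and the aldehyde carbon C3 and oxygen O4; at them C5-C3 forms, B2-O4 forms, C6-B2 breaks, C1-C6 rises to a double bond, C5-C1 drops to a single bond and O4-C3 drops to a single bond. Signs aside, the labelled atoms bear 0.24 e less charge at the transition state than at the reactant end of the path. Of every 100 steps computed alike whose labelled atoms bear over 0.10 e less charge, signs aside, at the transition state, acetonitrile in the conductor-like model lowers the barrier in 31, leaves it about the same in 35 and raises it in 34: this step is one of the 31 with the lower barrier; in SMD acetonitrile lowers this step's barrier.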